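In `FC(F)(F)[C:7]([CH2:2][C@@H:5](c1ccccc1)[CH:4]=[CH2:6])=[CH2:8]>>FC(F)(F)[C:7](=[CH2:2])[CH2:8][CH2:6]/[CH:4]=[CH:5]\c1ccccc1`, a phenyl group sits on C5, which also carries the vinyl unit of C4 and C6, and a trifluoromethyl group sits on C7, the alkene carbon that bears the methylene end C8. C2 is the methylene that links C5 to C7.

As drawn, from left to right, this step is a Cope rearrangement.

Which bonds change? C5-C2 breaks. A new bond C6-C8 forms. C4-C5 rises to a double bond, and so does C2-C7. C6-C4 drops to a single bond, and so does C7-C8. At the transition state the reacting atoms form a ring of six atoms, a chair.

What should the two groups do to the height of the barrier? The forecaster reasoned that C5 would take on partial radical or allylic character at the transition state. It reasoned that the phenyl group there would stabilise the loosening bond. To the forecaster the trifluoromethyl group was largely a spectator. The barrier should sit below that of an unsubstituted hexadiene.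

And where should the step end? The product should gain a double bond conjugated with the benzene ring. A monosubstituted terminal vinyl would become an internal alkene. That change should stabilise the product as well. The cis styrenyl alkene and the lost tertiary benzylic carbon should pull back slightly. The forecaster concluded that the step would be clearly exothermic.

How high is the barrier, then? What follows is electronic energy at ωB97M-V/def2-TZVP on geometries from B3LYP-D3(BJ)/def2-SVP in the gas phase wherever nothing else is named, with each barrier counted from the reactant at its lowest located minimum. The calculation finds a barrier in electronic energy above the reactant at its lowest located minimum at ωB97M-V/def2-TZVP//B3LYP-D3(BJ)/def2-SVP in the gas phase that comes to 38.4 kcal/mol. The blind forecast of 29.0 kcal/mol for the barrier in electronic energy above the reactant at its lowest located minimum at ωB97M-V/def2-TZVP//B3LYP-D3(BJ)/def2-SVP in the gas phase was 9.4 kcal/mol too low.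

What becomes of that number as the kind of energy changes? Zero-point energy is the vibrational energy that a molecule keeps even in its lowest state. Counting it brings a barrier in electronic energy with zero-point energy above the reactant at its lowest located minimum at ωB97M-V/def2-TZVP//B3LYP-D3(BJ)/def2-SVP in the gas phase that comes to 37.4 kcal/mol. Enthalpy comes next, with a barrier in enthalpy above the reactant at its lowest located minimum at ωB97M-V/def2-TZVP//B3LYP-D3(BJ)/def2-SVP in the gas phase that comes to 36.8 kcal/mol. The step then shows a barrier in free energy (harmonic, 1 atm) above the reactant at its lowest located minimum at ωB97M-V/def2-TZVP//B3LYP-D3(BJ)/def2-SVP in the gas phase that comes to 38.8 kcal/mol. A different treatment of the low modes gives a barrier in free energy (low modes after Grimme, 1 atm) above the reactant at its lowest located minimum at ωB97M-V/def2-TZVP//B3LYP-D3(BJ)/def2-SVP in the gas phase that comes to 38.4 kcal/mol. For the standard state, the harmonic treatment gives a barrier in free energy (harmonic, 1 M) above the reactant at its lowest located minimum at ωB97M-V/def2-TZVP//B3LYP-D3(BJ)/def2-SVP in the gas phase that comes to 38.8 kcal/mol. The treatment of Grimme gives a barrier in free energy (low modes after Grimme, 1 M) above the reactant at its lowest located minimum at ωB97M-V/def2-TZVP//B3LYP-D3(BJ)/def2-SVP in the gas phase that comes to 38.4 kcal/mol.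

Where does the step lead? The step has a -8.4 kcal/mol reaction energy in electronic energy between the minima at the two ends of the path at ωB97M-V/def2-TZVP//B3LYP-D3(BJ)/def2-SVP in the gas phase. The calculation also holds a -8.7 kcal/mol reaction energy in electronic energy between the minima at the two ends of the path at B3LYP-D3(BJ)/def2-SVP in the gas phase. The step shows a -1.4 kcal/mol reaction energy in electronic energy between the separate, relaxed molecules of the two sides at ωB97M-V/def2-TZVP//B3LYP-D3(BJ)/def2-SVP in the gas phase. The blind forecast of -6.0 kcal/mol for the reaction energy in electronic energy between the separate, relaxed molecules of the two sides at ωB97M-V/def2-TZVP//B3LYP-D3(BJ)/def2-SVP in the gas phase was 4.6 kcal/mol too low.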